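Let us begin at the reactant end of the path, with every bond still as drawn on the left: `[CH:4]#[N+:9][NH-:8].N#CC[N:1]=[CH2:7]>>N#CC[N:1]1[CH:4]=[N:9][NH:8][CH2:7]1`. Take the left-hand molecule, `[CH:4]#[N+:9][NH-:8]`, on its own. It is a chain of three atoms. C4 carries one hydrogen and is tied to N9 by a triple bond. N9 bears the formal plus charge. N8, joined to N9 by a single bond, bears the formal minus charge and one hydrogen. Now look at the other molecule, `[CH2:7]=[N:1]CC#N`. N1 is double bonded to C7, a methylene carbon, and on its other side N1 holds a methylene group that carries the cyano group. That cyano group is drawn alike on both sides of the arrow.

The step drawn here, read from left to right, is a 1,3-dipolar cycloaddition of a nitrile imine to an imine.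

Now read the right-hand side, `N#CC[N:1]1[CH:4]=[N:9][NH:8][CH2:7]1`. It holds a ring of five atoms: C4, N9, N8, C7 and N1. Two bonds form to close it, C4-N1 and N8-C7. Inside the ring, C4-N9 drops to a double bond and N1-C7 drops to a single bond. You can see that C4 and N8, the two ends of the chain, are the atoms that meet N1 and C7.

To walk this path you need two conventions. By bond order is meant the Wiberg bond order in the IAO basis, by charge the IAO charge. Unless something else is named, an energy here is an electronic energy at B3LYP-D3(BJ)/def2-SVP in the gas phase, and a barrier is counted from the complex of the two partners.

Let us set off along the path, then. Where does the transition state lie? The transition state lies at 34% of the stretch of the path in which the bonds change. At that place, look at C4-N1 and N8-C7, the two new bonds. 34% into the stretch of the path in which the bonds change, the electronic energy at B3LYP-D3(BJ)/def2-SVP in the gas phase stands at 10.1 kcal/mol above the complex of the two partners; C4-N1 is 2.14 Å long (bond order 0.28), N8-C7 is 2.36 Å long (0.23). How high is this saddle point? You are looking at a barrier in electronic energy above the complex of the two partners at B3LYP-D3(BJ)/def2-SVP in the gas phase that comes to 10.1 kcal/mol. Beside it stands a barrier in electronic energy above the complex of the two partners at ωB97M-V/def2-TZVP//B3LYP-D3(BJ)/def2-SVP in the gas phase that comes to 11.3 kcal/mol. How far have the bond changes come there? Judged by how far the bond changes have come at the transition state, 24% on average (under 40% early, over 60% late), the transition state is early; the per cent of the stretch says where it lies on the way, which is another measure. Along the path the bonds change in one stage.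

Keep your eye on C4-N1 and N8-C7 as you walk on, and read their lengths and bond orders again at a point close to the end of the stretch. 99% into the stretch of the path in which the bonds change, the electronic energy at B3LYP-D3(BJ)/def2-SVP in the gas phase stands at 43.9 kcal/mol below the complex of the two partners; C4-N1 is 1.44 Å long (bond order 1.02), N8-C7 is 1.55 Å long (0.95). Mind, the point at 99% of that stretch is not the path's end: its energy stands 6.6 kcal/mol above the minimum at the product end of the path. The step as a whole comes with a reaction energy in electronic energy between the minima at the two ends of the path at B3LYP-D3(BJ)/def2-SVP in the gas phase that comes to -50.5 kcal/mol.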